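Bonds to make and break in `C[N:7]=[C:3]=Nc1ccccc1Cl.C[C:2](=[O:5])[OH:8]>>C[NH:7]/[C:3](=N/c1ccccc1Cl)[O:5][C:2](C)=[O:8]`: N7-H8 and C3-O5 form, and O8-H8 breaks. Read the labels with care. H8 starts on O8, the hydroxyl oxygen of the acid, and ends on N7, the nitrogen that carries the methyl group. O5, the carbonyl oxygen of the acid, ends on C3, the central carbon of the carbodiimide. In the drawn structures N7-C3 drops to a single bond, O5-C2 drops to a single bond, and C2-O8 rises to a double bond. The other nitrogen, with the chlorophenyl group, keeps its double bond to C3. The step drawn here, read from left to right, is an addition of a carboxylic acid to a carbodiimide over a ring of six, giving the O-acylisourea.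

The saddle point and the minima on both sides were optimised at B3LYP-D3(BJ)/def2-SVP in the gas phase, and every other level is a single point on those geometries. Open for me: how high is the barrier at the geometry's own level? How far does the number differ at each of the other levels, and which way? Does the reaction energy differ from level to level too?

Convention for these notes: unless something else is named, an energy here is an electronic energy at B3LYP-D3(BJ)/def2-SVP in the gas phase, and a barrier is counted from the separated molecules.

Shifts come ahead of the barriers themselves. Taking the levels by name, the calculation says that going from B3LYP-D3(BJ)/def2-SVP to B3LYP/6-31G(d)//B3LYP-D3(BJ)/def2-SVP, in electronic energy in the gas phase, raises the barrier, counted from the separated molecules, by 4.7 kcal/mol. Next on my list, going from B3LYP-D3(BJ)/def2-SVP to B3LYP-D3(BJ)/def2-TZVP//B3LYP-D3(BJ)/def2-SVP, in electronic energy in the gas phase, raises the barrier, counted from the separated molecules, by 5.2 kcal/mol. Turning to the second functional name, going from B3LYP-D3(BJ)/def2-SVP to M06-2X/6-311+G(d,p)//B3LYP-D3(BJ)/def2-SVP, in electronic energy in the gas phase, raises the barrier, counted from the separated molecules, by 7.0 kcal/mol. With the other basis set under that name, going from B3LYP-D3(BJ)/def2-SVP to M06-2X/6-31G(d)//B3LYP-D3(BJ)/def2-SVP, in electronic energy in the gas phase, raises the barrier, counted from the separated molecules, by 4.1 kcal/mol. The final name brings a third functional and keeps the basis set of the geometry: going from B3LYP-D3(BJ)/def2-SVP to ωB97X-D/def2-SVP//B3LYP-D3(BJ)/def2-SVP, in electronic energy in the gas phase, raises the barrier, counted from the separated molecules, by 2.5 kcal/mol.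

Now the barriers themselves, in the same order of levels, with the geometry's own level at the head. In the calculation, the barrier in electronic energy above the separated molecules in the gas phase, always with the saddle point and the minima on both sides as optimised at B3LYP-D3(BJ)/def2-SVP, comes to 3.2 kcal/mol at B3LYP-D3(BJ)/def2-SVP, 7.9 kcal/mol at B3LYP/6-31G(d), 8.4 kcal/mol at B3LYP-D3(BJ)/def2-TZVP, 10.2 kcal/mol at M06-2X/6-311+G(d,p), 7.3 kcal/mol at M06-2X/6-31G(d) and 5.7 kcal/mol at ωB97X-D/def2-SVP.

What about the two ends of the step, the separate reactants against the separate product? The geometry's own level comes to the head again, with a reaction energy in electronic energy between the separate, relaxed molecules of the two sides at B3LYP-D3(BJ)/def2-SVP in the gas phase that comes to -22.7 kcal/mol. Going on in the same order, I note a reaction energy in electronic energy between the separate, relaxed molecules of the two sides at B3LYP/6-31G(d)//B3LYP-D3(BJ)/def2-SVP in the gas phase that comes to -16.9 kcal/mol. Next stands a reaction energy in electronic energy between the separate, relaxed molecules of the two sides at B3LYP-D3(BJ)/def2-TZVP//B3LYP-D3(BJ)/def2-SVP in the gas phase that comes to -16.2 kcal/mol. Then comes a reaction energy in electronic energy between the separate, relaxed molecules of the two sides at M06-2X/6-311+G(d,p)//B3LYP-D3(BJ)/def2-SVP in the gas phase that comes to -20.7 kcal/mol. After that the calculation has a reaction energy in electronic energy between the separate, relaxed molecules of the two sides at M06-2X/6-31G(d)//B3LYP-D3(BJ)/def2-SVP in the gas phase that comes to -25.8 kcal/mol. The final entry is a reaction energy in electronic energy between the separate, relaxed molecules of the two sides at ωB97X-D/def2-SVP//B3LYP-D3(BJ)/def2-SVP in the gas phase that comes to -24.9 kcal/mol.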